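What happens across this step, `COC(=O)[C:5]1=[C:2](C2CC2)[N:7](C)[C:4](=[O:10])[C:9]1=[O:6]>>COC(=O)[C:5](/[C:2](C1CC1)=[N:7]/C)=[C:9]=[O:6].[C-:4]#[O+:10]`, and how far can I carry its numbers to a further step of the same kind?

Two bonds have to break, N7-C4 and C4-C9, and both of them end at C4. Every pair of atoms bonded on the product side is already bonded on the reactant side. As drawn, from left to right, this step is a loss of carbon monoxide from a pyrrole-2,3-dione to an imidoylketene.

Let us read the reactant, `COC(=O)[C:5]1=[C:2](C2CC2)[N:7](C)[C:4](=[O:10])[C:9]1=[O:6]`, with care. It holds a five-membered ring of one nitrogen and four carbons. In that ring, N7 carries a methyl group and is joined to C2 and C4. C4 is an amide carbonyl carbon, double-bonded to O10, and its neighbour C9 is a ketone carbonyl carbon, double-bonded to O6. C5 and C2 share the double bond of the ring. C5 bears the methyl ester group, and C2 bears the cyclopropyl group.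

The product side has two molecules. One is carbon monoxide, `[C-:4]#[O+:10]`, made of C4 and O10 alone, with a formal negative charge on C4 and a formal positive charge on O10. C4-O10 rises to a triple bond. The other is the open-chain imidoylketene `C/[N:7]=[C:2](/[C:5](=[C:9]=[O:6])C(=O)OC)C1CC1`. In it, N7-C2 rises to a double bond, and N7 is an imine nitrogen bearing its methyl group. C5-C2 drops to a single bond. C9-C5 rises to a double bond, and C9 is the ketene carbon with double bonds to both C5 and O6. C5 bears the ester group and the imine carbon C2.

All energies are electronic energies in the gas phase; by reaction energy is meant the difference between the separate, relaxed molecules of the two sides; one set of geometries, optimised at B3LYP-D3(BJ)/def2-SVP, serves both levels. For this step the calculation gives a reaction energy of 40.8 kcal/mol at B3LYP-D3(BJ)/def2-SVP and of 30.1 kcal/mol at ωB97M-V/def2-TZVP: a shift of -10.7 kcal/mol. Within the class, over 226 counted steps, shifts run from -11.2 kcal/mol to -9.6 kcal/mol in eight cases of ten, with a median of -10.5 kcal/mol; among those counted, this step lies inside that span. For a further step in this class, the estimate of the reaction energy at ωB97M-V/def2-TZVP is the value at B3LYP-D3(BJ)/def2-SVP less 10.5 kcal/mol, give or take 0.9 kcal/mol (how far the span above reaches from its median); it is the shift's spread that the margin measures: how near either level comes to the true value is another matter. This step by the rule: 40.8 kcal/mol less 10.5 kcal/mol comes to 30.3 kcal/mol, against 30.1 kcal/mol at ωB97M-V/def2-TZVP; the difference, 0.2 kcal/mol, is inside the margin.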